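`CC/[CH:8]=[N+:7](/C)[O-:4].C1COC([C:1]#[N:9])O1`

Let us start with what has to be made: C8-N9 has to form and O4-C1 has to form, and these are the two new bonds of the step in front of you, `CC/[CH:8]=[N+:7](/C)[O-:4].C1COC([C:1]#[N:9])O1>>CC[C@@H:8]1[N:7](C)[O:4][C:1](C2OCCO2)=[N:9]1`. Nothing in the drawing comes apart outright. Read the left partner with me. C8 carries an ethyl group and one hydrogen and is drawn double-bonded to N7. N7 carries a methyl group and the positive charge, and O4 is bonded to N7 and has the negative charge. Now the right partner. C1 is triple-bonded to N9, and C1 also holds a ring of five atoms with two oxygens in it. On the right-hand side of the drawing, C8-N7 drops to a single bond, and N9-C1, drawn triple, becomes a double bond. Both formal charges are gone there. Go round the atoms C8, N7, O4, C1, N9 and you have a new ring of five atoms, while the ethyl group stays on C8 and the ring with the two oxygens stays on C1.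

The step drawn here, read from left to right, is a 1,3-dipolar cycloaddition of a nitrone to a cyano group.

You need two conventions for the walk along the path. Unless something else is named, an energy here is an electronic energy at B3LYP-D3(BJ)/def2-SVP in the gas phase and a barrier is counted from the complex of the two partners. Also, the bond orders are of Wiberg's kind, in the IAO basis.

Keep your eye on two pairs of atoms. How far apart are C8 and N9, and O4 and C1, near the start of the stretch in which the bonds change? The point at 4% of the stretch of the path in which the bonds change has an electronic energy at B3LYP-D3(BJ)/def2-SVP in the gas phase of 6.4 kcal/mol above the complex of the two partners, with 2.68 Å for C8-N9 (bond order 0.04), 2.41 Å for O4-C1 (0.08). Remember that N7 stands between C8 and O4 in the left partner, and that C1 and N9 are the two ends of the cyano group.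

The path has a single stage. How high is the barrier, then? The calculation gives a 17.4 kcal/mol barrier above the complex of the two partners, in electronic energy at B3LYP-D3(BJ)/def2-SVP in the gas phase. Beside it stands an 18.0 kcal/mol barrier above the complex of the two partners, in electronic energy at ωB97M-V/def2-TZVP//B3LYP-D3(BJ)/def2-SVP in the gas phase.

Where does the transition state lie? Judged by how far the bond changes have come at the transition state, 39% on average (under 40% early, over 60% late), the transition state is early; the per cent of the stretch says where it lies on the way, which is another measure.

Now return to C8-N9 and O4-C1, and read their lengths and bond orders once more. The point at 56% of the stretch of the path in which the bonds change has an electronic energy at B3LYP-D3(BJ)/def2-SVP in the gas phase of 17.4 kcal/mol above the complex of the two partners, with 2.12 Å for C8-N9 (bond order 0.35), 1.84 Å for O4-C1 (0.45). The point at 56% of that stretch is not the path's end: its energy stands 36.3 kcal/mol above the minimum at the product end of the path. The whole step has a -18.9 kcal/mol reaction energy between the minima at the two ends of the path, in electronic energy at B3LYP-D3(BJ)/def2-SVP in the gas phase.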